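In `C[N:2]=[CH2:5].C=[CH:8][N:4](N)O>>C=[CH:8][N:2](C)[CH2:5][N:4](N)O` a methyl group sits on the imine nitrogen N2 of one molecule, while an amino and a hydroxyl group sit on N4 of the other, next to the vinyl carbon C8. Sorted by what happens to the bonds, this step stands with steps that start from two molecules, from a public data set, recomputed at one level, in which likewise two carbon-nitrogen bonds form, a carbon-nitrogen bond breaks and a carbon-nitrogen double bond becomes a single bond. Membership goes by the changing bonds and by which of them share an atom, not by what else the molecules bear; the largest member has 10 non-hydrogen atoms.

The imine `[CH2:5]=[N:2]C` has its double bond between N2 and C5, and C5 carries two hydrogens. In `C=[CH:8][N:4](N)O` the vinyl group is bound to N4 through C8, which carries one hydrogen and the terminal methylene carbon. Four bonds change, all among these four atoms. C5-N4 forms and joins the methylene end of the imine to the substituted nitrogen. N2-C8 forms as well, and N4-C8 breaks, which hands the vinyl group from N4 to N2. C5-N2 drops to a single bond. At the saddle point N2, C5, N4 and C8 form a ring of four atoms. The drawn structures fix which atoms end up joined; the sequence of the four changes cannot be read from them. New in the product `C=[CH:8][N:2](C)[CH2:5][N:4](N)O` is the methylene link C5 between the two nitrogens, and N2 now bears the methyl group, the vinyl group and C5.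

B3LYP-D3(BJ)/def2-SVP, gas phase, for energies, geometries and harmonic frequencies alike; in this class two molecules meet at the saddle point, and both barriers count from the separated molecules. No vibration is ever at rest; what all of them keep at absolute zero is the zero-point energy, and its change enters the barrier. +1.3 kcal/mol: that is the correction of this step, whose barrier is 50.8 kcal/mol in electronic energy and 52.1 kcal/mol with zero-point energy. 102 of this class's steps give a median correction of +1.2 kcal/mol; their middle four fifths span +0.1 kcal/mol to +1.9 kcal/mol; the step told here lies inside that range. An estimate for a further step of the class: its electronic barrier and 1.2 kcal/mol on top, give or take 1.1 kcal/mol; at least four counted steps in five bear that out. Applied here the rule yields 52.0 kcal/mol, the calculation 52.1 kcal/mol; that leaves 0.1 kcal/mol, which is inside the margin.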